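Here are the bonds we have to account for, with the labels on the reacting atoms: `FC(F)(F)[C:5]1=[CH:8][C@H:3]2O[C@@H:9]1[CH:1]=[CH:2]2>>FC(F)(F)[C:5]#[CH:8].o1[cH:3][cH:2][cH:1][cH:9]1`. Two bonds break, C3-C8 and C9-C5, and no bond forms between atoms that were apart. Three bonds go up in order as drawn: C3-C2 rises to a double bond, C1-C9 rises to a double bond, and C5-C8 rises to a triple bond. C2-C1 drops to a single bond.

The step drawn here, read from left to right, is a retro-Diels-Alder loss of an alkyne from a 7-oxanorbornadiene to a furan.

Let us walk round the reactant slowly. The carbon skeleton is a six-membered ring, and a single oxygen atom spans it as a bridge. That oxygen is bound to C3 and to C9, and each of these two carbons carries one hydrogen. Two routes run between C3 and C9. One goes through C2 and C1, which share a double bond. The other goes through C8 and C5, which share the second double bond. C5 carries the trifluoromethyl group, and C8 carries a hydrogen.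

Now we cut the two bonds on the board. C8 and C5 leave as a unit, with the trifluoromethyl group still on C5, and that unit is the alkyne `[CH:8]#[C:5]C(F)(F)F`. What remains is the oxygen with C3, C2, C1 and C9. That is the furan `[cH:1]1[cH:2][cH:3]o[cH:9]1`, a five-membered ring. The two breaking bonds have different neighbours: C9-C5 ends at the carbon bearing the trifluoromethyl group, and C3-C8 ends at the carbon bearing hydrogen.

That leaves our questions. Where along the path does the transition state lie? How high is it? Do C3-C8 and C9-C5 change together, or one after the other?

For the numbers to come, the level is B3LYP-D3(BJ)/def2-SVP in the gas phase and the energies are given in electronic energy, unless something else is named; a barrier is counted from the minimum at the reactant end of the path. For the bonds, the bond orders are of Wiberg's kind, in the IAO basis.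

We put our eyes on the two bonds that have to break, at a point near the reactant end of the stretch. At 2% of the stretch of the path in which the bonds change the electronic energy at B3LYP-D3(BJ)/def2-SVP in the gas phase is 7.1 kcal/mol above the minimum at the reactant end of the path, with C3-C8 at 1.66 Å (bond order 0.91), C9-C5 at 1.63 Å (0.89).

Next we look for the top of the energy profile. Where does it stand in the stretch? The transition state lies at 50% of the stretch of the path in which the bonds change. Judged by how far the bond changes have come, the transition state is late.

We read the same two carbon-carbon distances at the saddle point. At 50% of the stretch of the path in which the bonds change the electronic energy at B3LYP-D3(BJ)/def2-SVP in the gas phase is 35.4 kcal/mol above the minimum at the reactant end of the path, with C3-C8 at 2.18 Å (bond order 0.39), C9-C5 at 2.14 Å (0.38). At 50% of that stretch the path is not yet at its end: the energy there lies 20.8 kcal/mol above the minimum at the product end of the path. The step carries a 14.6 kcal/mol reaction energy in electronic energy between the minima at the two ends of the path at B3LYP-D3(BJ)/def2-SVP in the gas phase.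

How high does the calculation put the climb? The step has a barrier of 35.4 kcal/mol in electronic energy above the minimum at the reactant end of the path at B3LYP-D3(BJ)/def2-SVP in the gas phase. Beside it stands a barrier of 41.0 kcal/mol in electronic energy above the minimum at the reactant end of the path at ωB97M-V/def2-TZVP//B3LYP-D3(BJ)/def2-SVP in the gas phase.

That leaves the question of order, and we take each breaking bond by itself. At which point of the stretch has each come to the middle of its change? C3-C8 reaches half of its change at 43% of the stretch of the path in which the bonds change, and C9-C5 reaches half of its change at 43% of that stretch. How do the two stand against each other at the saddle point? C9-C5 and C3-C8 are about equally far along at the transition state. And over the whole path, how many stages do we count? Along the path the bonds change in one stage. Do the two breaking bonds keep company all the way? Along the path C3-C8 and C9-C5 change together.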